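The question: which bonds change between the named atoms in this step, and what barrier does the calculation give it? In the reactant of `Clc1ccccc1[C:7](=[CH2:10])/[CH:4]=[CH:11]\[CH:2]=[CH:9]/[CH3:6]>>Clc1ccccc1/[C:7]([CH3:10])=[CH:4]/[CH:11]=[CH:2]\[CH:9]=[CH2:6]`, C7 carries a benzene ring with a chlorine on the ring carbon next to the point of attachment, C10 is a terminal methylene carbon on C7, and C6 is a methyl carbon at the other end of the chain, with H6 among its three hydrogens. As drawn, from left to right, this step is a [1,7]-sigmatropic hydrogen shift. The reactant is an open chain of seven carbons, C10, C7, C4, C11, C2, C9 and C6 in that order, with three conjugated double bonds: C7 to C10, C4 to C11 and C2 to C9. The double bonds between C4 and C11 and between C2 and C9 are both drawn cis. C4, C11, C2 and C9 each bear one hydrogen. The chlorinated ring stands on C7 alone, an inner atom of the chain, and the two end carbons carry only hydrogens. The H6-C6 bond breaks and the H6-C10 bond forms. C7-C10, C11-C4 and C9-C2 each drop to a single bond. In the product, `[CH2:6]=[CH:9]/[CH:2]=[CH:11]\[CH:4]=[C:7](/[CH3:10])c1ccccc1Cl`, C4-C7, C2-C11 and C6-C9 have risen to double bonds, C10 is a methyl carbon on C7, and C6 is a terminal methylene carbon on C9. No carbon-carbon bond forms or breaks, and the seven carbons stay in the same sequence. On geometries from B3LYP-D3(BJ)/def2-SVP throughout: electronic energies in the gas phase, with barriers from the reactant at its lowest located minimum. From B3LYP-D3(BJ)/def2-SVP to ωB97M-V/def2-TZVP this step's barrier goes from 19.6 kcal/mol to 26.3 kcal/mol: by +6.7 kcal/mol. The class's own record, 151 steps computed alike: a median move of +6.5 kcal/mol, eight of ten from +5.7 kcal/mol to +7.3 kcal/mol: this step lies inside that span. For a next step of this class computed alike: add the class's median to the barrier at B3LYP-D3(BJ)/def2-SVP and allow for 0.8 kcal/mol: so near the sum came to the barrier at ωB97M-V/def2-TZVP in eight of ten or more of these steps. For this step too the sum came within the allowance: 26.1 kcal/mol, 0.2 kcal/mol from its barrier at ωB97M-V/def2-TZVP.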